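`C[S@:1]([CH2:3][C:9](C(F)F)=[CH2:2])=[O:4]>>C[S:1][O:4][CH2:2][C:9](C(F)F)=[CH2:3]`

`C[S@:1]([CH2:3][C:9](C=O)=[CH2:2])=[O:4]>>C[S:1][O:4][CH2:2][C:9](C=O)=[CH2:3]`

As drawn, from left to right, either reaction is a [2,3]-sigmatropic rearrangement of an allylic sulfoxide or selenoxide (the Mislow-Evans type).

The single change between the two structures is the group on C9: a difluoromethyl group in the difluoromethyl member, a formyl group in the formyl member. Each molecule is an allylic methyl sulfoxide. S1 carries a methyl group and the oxygen O4, and it is joined through the methylene carbon C3 to C9, which bears the terminal methylene carbon C2 by a double bond. In both reactions the new bond C2-O4 forms and C3-S1 breaks. C2-C9 drops to a single bond, C9-C3 rises to a double bond, and S1-O4 drops to a single bond. The changed group stands on C9, which keeps the same three neighbours throughout and is bonded directly to C2 and C3. The products are allylic sulfenate esters: O4 links S1 to C2, and C3 is the terminal methylene carbon.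

All barriers here are electronic energies from one level, B3LYP-D3(BJ)/def2-SVP; two barriers that lie 1.0 kcal/mol or less apart count as too close to call; a barrier means, for both members, the height above the reactant at its lowest located minimum; the energies in both media rest on the geometries optimised in the gas phase.

In the gas phase the calculation gives 14.6 kcal/mol for the difluoromethyl member and 13.2 kcal/mol for the formyl member; the formyl member's is the lower by 1.4 kcal/mol.

The difluoromethyl member comes to a barrier of 17.2 kcal/mol in a conductor-like polarizable continuum model of acetonitrile, the formyl member to one of 15.0 kcal/mol, a gap of 2.2 kcal/mol with the formyl member as the lower.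

The barriers move by +2.6 kcal/mol for the difluoromethyl member and by +1.8 kcal/mol for the formyl member between the gas phase and the conductor-like model of acetonitrile: the gap (the formyl member's barrier less the difluoromethyl member's) goes from -1.4 kcal/mol to -2.2 kcal/mol and so moves by 0.8 kcal/mol.

With 131 pairs of 119 reactions of this class counted, the sizes of the moves have these medians: 2.6 kcal/mol for a barrier, 0.4 kcal/mol for a gap; for eight of ten gaps the move is 1.3 kcal/mol or less; taken over the 76 pairs whose gap is called in the gas phase: the same order in the conductor-like model of acetonitrile in 64, the other order in none, too close to call in 12; the class's count takes in this pair too.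

With a further pair of the class in view, the gap in the conductor-like model of acetonitrile is estimated as the gap in the gas phase, plus or minus 1.3 kcal/mol in eight cases of ten; a single barrier is another matter: its median move, 2.6 kcal/mol, is at least twice the gap's, 0.4 kcal/mol; these numbers leave aside how near the continuum model comes to the truth.

With 0.8 kcal/mol, the move of this pair's gap lies within the allowance of 1.3 kcal/mol; the pair's order holds: the formyl member has the lower barrier in the gas phase and in the conductor-like model of acetonitrile.

How often such an estimate holds was counted on some computed cases of the class; for further cases it may hold less often.

The def2-SVP basis is too small for the bonds of oxidised sulfur. The gas-phase barriers are better taken from ωB97M-V/def2-TZVP, which on the same geometries gives 26.9 kcal/mol for the difluoromethyl member and 24.2 kcal/mol for the formyl member.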